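Notes to self on this one. In `C[S:7]C` S7 carries two methyl groups. In `COc1ccc([C:3](=[O:9])[O:2][OH:1])cc1` O1 carries H1 and is bonded to O2, O2 sits on C3, and C3 bears the carbonyl oxygen O9 and a benzene ring with a methoxy group para to C3. The whole step as drawn: `C[S:7]C.COc1ccc([C:3](=[O:9])[O:2][OH:1])cc1>>C[S:7](C)=[O:1].COc1ccc([C:3]([OH:9])=[O:2])cc1`. The step drawn here, read from left to right, is an oxidation of a sulfide or thiophene at sulfur by a peracid. Reading the two sides against each other, S7-O1 and H1-O9 form, while O1-H1 and O1-O2 break. In the drawing O2-C3 rises to a double bond and C3-O9 drops to a single bond.

The forecaster pictured S7 attacking O1 and the O1-O2 bond giving way. The forecaster expected these two changes to dominate the transition state, with H1 still essentially bonded to O1. The forecaster reasoned that H1 would hop onto O9 only once O2 had become carboxylate-like. The forecaster concluded that the path would therefore run in two stages. The forecaster argued that the weak peroxide bond and the strong new sulfur-oxygen bond should make the step strongly downhill. The forecaster judged the transition state central, because substantial sulfur-oxygen bonding should already be present there. The forecaster also guessed a value for the barrier above the encounter complex.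

Now the calculation. For the energies: barriers are counted from the complex of the two partners; unless something else is named they are given in electronic energy, in the gas phase, at B3LYP-D3(BJ)/def2-SVP. The charges are IAO charges and the bond orders are of Wiberg's kind, in the IAO basis.

Take S7-O1 and O1-O2 at the opening of the stretch: at 1% of the stretch of the path in which the bonds change the electronic energy at B3LYP-D3(BJ)/def2-SVP in the gas phase is 6.6 kcal/mol above the complex of the two partners, with S7-O1 at 2.55 Å (bond order 0.08), H1-O9 at 1.77 Å (0.09), O1-H1 at 0.99 Å (0.75), O1-O2 at 1.47 Å (0.90).

Where does the transition state lie? The transition state lies at 43% of the stretch of the path in which the bonds change. The blind forecast that the transition state would be central does not hold: judged by how far the bond changes have come, the transition state is early.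

How high is it? The climb comes out as a barrier of 13.3 kcal/mol in electronic energy above the complex of the two partners at B3LYP-D3(BJ)/def2-SVP in the gas phase. Beside it stands a barrier of 19.8 kcal/mol in electronic energy above the complex of the two partners at ωB97M-V/def2-TZVP//B3LYP-D3(BJ)/def2-SVP in the gas phase. The blind forecast of 13.0 kcal/mol for the barrier in electronic energy above the complex of the two partners at B3LYP-D3(BJ)/def2-SVP in the gas phase was 0.3 kcal/mol too low, which counts as a hit.

In what sequence do S7-O1 and H1-O9 change? The blind forecast that S7-O1 would change before H1-O9 along the path holds: along the path S7-O1 changes before H1-O9. Where along the stretch does each of these two bonds reach its midpoint? S7-O1 is half changed at 54% of the stretch of the path in which the bonds change. H1-O9 is half changed at 88% of that stretch.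

And the two bonds to H1? Along the path H1-O9 and O1-H1 change together. O1-H1 is half changed at 90% of the stretch of the path in which the bonds change.

How many stages does the path run in? The blind forecast that the path would run in two stages does not hold: the path runs in one stage.

Now H1, between O1 and O9: at 100% of the stretch of the path in which the bonds change the electronic energy at B3LYP-D3(BJ)/def2-SVP in the gas phase is 14.2 kcal/mol below the complex of the two partners, with S7-O1 at 1.63 Å (bond order 1.06), H1-O9 at 1.07 Å (0.62), O1-H1 at 1.48 Å (0.23), O1-O2 at 2.28 Å (0.03).

The point at 100% of that stretch is not the path's end: its energy stands 30.8 kcal/mol above the minimum at the product end of the path. The calculation gives a reaction energy of -45.0 kcal/mol in electronic energy between the minima at the two ends of the path at B3LYP-D3(BJ)/def2-SVP in the gas phase. The def2-SVP basis is too small for the bonds of oxidised sulfur. On the same geometries the more reliable ωB97M-V/def2-TZVP gives this step a reaction energy of -55.3 kcal/mol.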